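A: Start from the drawing, `CCC[N:7]1C[C@H:2]1C`. N7 is one corner of a three-membered ring and carries the propyl chain. C2 is the ring carbon next to it, with a methyl group and H2. The third corner is a methylene group.

B: And the product?

A: `CCC[NH+:7]1C[C-:2]1C`. The ring and both side groups stay as drawn. C2-H2 breaks and N7-H2 forms, so the hydrogen passes between two atoms that are bonded to each other. N7 ends with a formal positive charge, C2 with a formal negative one.

B: Two formal charges on neighbouring ring atoms, where the reactant has none. How high is the barrier for that shift, and where does the product minimum lie?

A: The convention comes ahead of any value: barriers are counted from the minimum at the reactant end of the path; unless something else is named they are given in electronic energy, in the gas phase, at B3LYP-D3(BJ)/def2-SVP. The saddle point and the minima on both sides were optimised at that level, and every other level is a single point on those geometries. For the climb, the calculation finds a barrier in electronic energy above the minimum at the reactant end of the path at B3LYP-D3(BJ)/def2-SVP in the gas phase that comes to 77.2 kcal/mol. Across the step it finds a 50.8 kcal/mol reaction energy in electronic energy between the minima at the two ends of the path at B3LYP-D3(BJ)/def2-SVP in the gas phase.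

B: What does the dispersion term contribute to the barrier?

A: Switching it off leaves a barrier in electronic energy above the minimum at the reactant end of the path at B3LYP/def2-SVP//B3LYP-D3(BJ)/def2-SVP in the gas phase that comes to 77.3 kcal/mol. Stated as a shift, at B3LYP-D3(BJ)/def2-SVP, in electronic energy, the D3(BJ) dispersion term moves the barrier, counted from the minimum at the reactant end of the path, by 0.1 kcal/mol, which counts as about the same. The matching value across the step is a 51.4 kcal/mol reaction energy in electronic energy between the minima at the two ends of the path at B3LYP/def2-SVP//B3LYP-D3(BJ)/def2-SVP in the gas phase.

B: Now the two levels with the other basis set. What do they give?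

A: The computed result for one of them is a barrier in electronic energy above the minimum at the reactant end of the path at M06-2X/def2-TZVP//B3LYP-D3(BJ)/def2-SVP in the gas phase that comes to 78.1 kcal/mol. Against the geometry's own level, going from B3LYP-D3(BJ)/def2-SVP to M06-2X/def2-TZVP//B3LYP-D3(BJ)/def2-SVP, in electronic energy in the gas phase, moves the barrier, counted from the minimum at the reactant end of the path, by 0.9 kcal/mol, which counts as about the same. With it comes a 50.2 kcal/mol reaction energy in electronic energy between the minima at the two ends of the path at M06-2X/def2-TZVP//B3LYP-D3(BJ)/def2-SVP in the gas phase.

B: And the remaining one?

A: There the hydrogen shift has a barrier in electronic energy above the minimum at the reactant end of the path at ωB97M-V/def2-TZVP//B3LYP-D3(BJ)/def2-SVP in the gas phase that comes to 75.3 kcal/mol. Between the two minima stands a 49.8 kcal/mol reaction energy in electronic energy between the minima at the two ends of the path at ωB97M-V/def2-TZVP//B3LYP-D3(BJ)/def2-SVP in the gas phase.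

B: Which way is that barrier shifted against the geometry's own level, and by how much?

A: For this saddle point, going from B3LYP-D3(BJ)/def2-SVP to ωB97M-V/def2-TZVP//B3LYP-D3(BJ)/def2-SVP, in electronic energy in the gas phase, lowers the barrier, counted from the minimum at the reactant end of the path, by 1.9 kcal/mol.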